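`[CH:7]#[N+:6][O-:4].C=CC(=O)[CH:9]=[CH2:5]`

I start with the bonds. C7-C9 forms. O4-C5 forms. That is the whole list of new bonds, and no bond on the list breaks outright.

Now the molecules. One partner is `[CH:7]#[N+:6][O-:4]`, three heavy atoms in a row: C7, then N6 with a formal positive charge, then O4 with a formal negative charge. The two ends of this chain are the atoms that react. The other partner is `C=CC(=O)[CH:9]=[CH2:5]`, a ketone with a vinyl group on each side of the carbonyl carbon. One vinyl group takes part, the one made of C9 and C5. C9 is the carbon bonded to the carbonyl carbon. C5 is the terminal methylene carbon. The second vinyl group carries no labels and comes through as drawn.

I join the ends. C7 goes to C9, O4 goes to C5. The product is `C=CC(=O)[C@@H:9]1[CH:7]=[N:6][O:4][CH2:5]1`. I count its ring: C9, C7, N6, O4, C5. Five atoms. The acyl group hangs on C9, next to C7 in the ring. The formal charges on N6 and O4 are gone in the drawing.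

The bonds inside the two partners pay for this. C7-N6 is drawn triple and drops to a double bond. C9-C5 is drawn double and drops to a single bond. I note them and move on.

The reacting atoms form a ring of five at the transition state, and there the ketone's carbonyl group is s-cis to the reacting C9-C5 double bond.

My questions. Where on the path does the transition state lie? How high is it? Which of the two new bonds has come further there? Does the path show one stage or several?

I need conventions in place. For the bonds, the charges are IAO charges and the bond orders are of Wiberg's kind, in the IAO basis. For the energies, what follows is electronic energy at B3LYP-D3(BJ)/def2-SVP in the gas phase wherever nothing else is named, with each barrier counted from the complex of the two partners.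

I walk from the reactant end and stop at the top of the climb. There I look at the two gaps that have to close, the carbon-carbon one and the oxygen-carbon one. The calculation finds that at 38% of the stretch of the path in which the bonds change the electronic energy at B3LYP-D3(BJ)/def2-SVP in the gas phase is 16.9 kcal/mol above the complex of the two partners, with C7-C9 at 2.24 Å (bond order 0.28), O4-C5 at 2.21 Å (0.28).

This point is the saddle point itself: the transition state lies at 38% of the stretch of the path in which the bonds change. As for its character, judged by how far the bond changes have come, the transition state is early.

Next, the balance of the two new bonds. In the computed bond orders, at the transition state, O4-C5 and C7-C9 are about equally far along.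

Then the shape of the whole path. Is there a resting place anywhere between the partners and the ring? In the calculation, the path runs in one stage.

Now the height. The path's own level yields a barrier of 16.9 kcal/mol in electronic energy above the complex of the two partners at B3LYP-D3(BJ)/def2-SVP in the gas phase. A second level on the same geometry yields a barrier of 18.8 kcal/mol in electronic energy above the complex of the two partners at ωB97M-V/def2-TZVP//B3LYP-D3(BJ)/def2-SVP in the gas phase.

I go on to the product end. What remains to check is where the two new ring bonds stand near the end of the stretch, and where the energy stands there. Computed, at 99% of the stretch of the path in which the bonds change the electronic energy at B3LYP-D3(BJ)/def2-SVP in the gas phase is 26.5 kcal/mol below the complex of the two partners, with C7-C9 at 1.56 Å (bond order 0.94), O4-C5 at 1.59 Å (0.86).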